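`CS[C:9]1=[CH:4][C@:11]2(C)[CH:8]=[CH:5][C@H:3]1[C:1](=O)[O:2]2`

The drawing of the step puts a hydrogen on C3, a methyl group on C11 and a methylthio group on C9, the ring neighbour of C3: `CS[C:9]1=[CH:4][C@:11]2(C)[CH:8]=[CH:5][C@H:3]1[C:1](=O)[O:2]2>>CS[c:9]1[cH:3][cH:5][cH:8][c:11](C)[cH:4]1.O=[C:1]=[O:2]`. The step drawn here, read from left to right, is a retro-Diels-Alder loss of carbon dioxide from the bicyclic adduct of a 2-pyrone and an alkyne. The reactant `CS[C:9]1=[CH:4][C@:11]2(C)[CH:8]=[CH:5][C@H:3]1[C:1](=O)[O:2]2` has two bridgehead carbons, C3 and C11, linked by three bridges of two atoms each. One bridge is the lactone unit of C1 and O2, in which C1 bears a carbonyl oxygen and O2 is the ring oxygen attached to C11. Another consists of C9 and C4, joined by a double bond, with one hydrogen on C4. The remaining bridge consists of C8 and C5, also joined by a double bond, each with one hydrogen. C3, C9, C4, C11, C8 and C5 make up a six-membered carbocycle. Two molecules stand on the product side. One is `CS[c:9]1[cH:3][cH:5][cH:8][c:11](C)[cH:4]1`, a benzene ring of those six carbons, with the methylthio and methyl groups meta to each other across C4. The other is `O=[C:1]=[O:2]`, carbon dioxide, built from C1, O2 and the carbonyl oxygen. C3-C1 breaks, and C11-O2 breaks. C1-O2 rises to a double bond. No new bond joins two atoms that were unbonded in the reactant. Reaction energies are differences between the separate, relaxed molecules of the two sides; all energies are electronic energies in the gas phase; one set of geometries, optimised at B3LYP-D3(BJ)/def2-SVP, serves both levels. From B3LYP/def2-SVP to B3LYP-D3(BJ)/def2-SVP this step's reaction energy goes from -51.1 kcal/mol to -45.0 kcal/mol, a shift of +6.1 kcal/mol. For this class (367 counted steps), the shift has a median of +5.7 kcal/mol, eight of ten from +5.4 kcal/mol to +6.4 kcal/mol; this step is among those counted and lies inside that span. On a further step of the class, the reaction energy at B3LYP-D3(BJ)/def2-SVP is estimated as the one at B3LYP/def2-SVP plus 5.7 kcal/mol; the margin is 0.7 kcal/mol, that span's farthest reach from its median; that margin is on the change of level alone. On this step: -51.1 kcal/mol plus 5.7 kcal/mol gives -45.4 kcal/mol; the value computed at B3LYP-D3(BJ)/def2-SVP is -45.0 kcal/mol; 0.4 kcal/mol apart, inside the margin.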